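Start with the groups you can read off the reacting atoms in `C1CC1[C:7]([CH:1]=[CH2:8])=[O:9].C1[CH:2]=[CH:5]1>>C1CC1[C:7]1=[CH:1][CH2:8][C@H:2]2C[C@H:5]2[O:9]1`. As drawn, from left to right, this step is a hetero-Diels-Alder reaction of a heterodiene with an alkene. What sits on the carbonyl carbon C7? You find a cyclopropyl group there, and next to it C1, a vinyl carbon bearing one hydrogen, joined to C8, a methylene end. O9 is bonded to C7 alone. The other molecule is cyclopropene: C2 and C5 each carry one hydrogen, and both are bonded to the ring's methylene carbon. Which bonds change? C8-C2 forms and O9-C5 forms, and these two bonds join the molecules. C2-C5 drops to a single bond, C7-O9 drops to a single bond, C8-C1 drops to a single bond, and C1-C7 rises to a double bond. What is new in the product? You have a six-membered ring holding O9, fused to the three-membered ring along C2-C5. C5 now bears O9, C2 bears C8, and the cyclopropyl group stands on the new double bond at C7. The two barriers told here count from the separated molecules; in this class two molecules meet at the saddle point; all at B3LYP-D3(BJ)/def2-SVP in the gas phase, the geometries and harmonic frequencies too. Zero-point energy is what a molecule's vibrations keep at absolute zero; a barrier takes in its change from starting point to saddle point. This step's barrier goes from 5.6 kcal/mol in electronic energy to 7.2 kcal/mol with zero-point energy: by +1.6 kcal/mol. Four in five of 153 counted steps of the class show a correction from +1.4 kcal/mol to +2.0 kcal/mol, median +1.7 kcal/mol; this step's correction lies inside that range. Adding 1.7 kcal/mol to the electronic barrier of each of these steps gave the one with zero-point energy to within 0.3 kcal/mol in at least four cases in five: the margin to keep. Applied here the rule yields 7.3 kcal/mol, the calculation 7.2 kcal/mol; that leaves 0.1 kcal/mol, which is inside the margin.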